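Which bonds have to be made and broken in `CO[C:6](=[CH2:2])[CH-:7][N+:1](CC(C)C)=[CH2:5]>>CO[C:6]1=[CH:7][N:1](CC(C)C)[CH2:5][CH2:2]1`? C5-C2 forms, and that is the one new bond. N1-C5 drops to a single bond, C6-C2 drops to a single bond, and C7-C6 rises to a double bond.

The step drawn here, read from left to right, is a 1,5-electrocyclisation of a C-vinyl azomethine ylide.

Now look at what sits on the reacting atoms. C5 is a methylene end on N1, and N1 carries the formal plus charge and an isobutyl group. C7 carries the formal minus charge. C6 bears the methoxy group, and C2 is the methylene end of the double bond to C6. Follow the chain from C5 through N1, C7 and C6 to C2 and you reach the two ends of one open chain, so joining them closes a ring. The product, `COC1=CN(CC(C)C)CC1`, has a five-membered ring.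

So what is open? How far apart are C5 and C2 at the saddle point, how far have the other bonds moved by then, how high is the climb, and where does the step end?

By bond order is meant the Wiberg bond order in the IAO basis, by charge the IAO charge, at B3LYP-D3(BJ)/def2-SVP. Take the forming bond. You find C5-C2 measuring 2.45 Å at the transition state, against C5-C2 measuring 1.54 Å at the product end of the path. And its bond order? The calculation shows C5-C2 with a bond order of 0.42 at the transition state, and C5-C2 has made 32% of its change in bond order. Where on the path does that place the structure? The saddle point is early.

What about the three bonds that shift? The same structure has N1-C5 with a bond order of 1.31 at the transition state, C6-C2 with a bond order of 1.39 and C7-C6 with a bond order of 1.42. Do the changes come in separate phases? Along the path the bonds change in one stage.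

Does charge move at the two ends that meet? At the carbon on nitrogen you read -0.35 e on C5 at the reactant end of the path and -0.25 e on C5 at the transition state. At the other end you read -0.40 e on C2 at the reactant end of the path and -0.39 e on C2 at the transition state.

Now the energy. Energies are given in free energy (low modes after Grimme, 1 M) at ωB97M-V/def2-TZVP//B3LYP-D3(BJ)/def2-SVP in the gas phase and a barrier is counted from the reactant at its lowest located minimum, unless something else is named. How high is the climb? The calculation gives a barrier of 11.9 kcal/mol at ωB97M-V/def2-TZVP//B3LYP-D3(BJ)/def2-SVP in the gas phase, in free energy (low modes after Grimme, 1 M), above the reactant at its lowest located minimum. And where does the step end? The path closes with a reaction energy of -39.6 kcal/mol at ωB97M-V/def2-TZVP//B3LYP-D3(BJ)/def2-SVP in the gas phase, in free energy (low modes after Grimme, 1 M), between the reactant and the product, each at its lowest located minimum.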